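In `O=[C:5]=[C:6](Cl)Cl.C[Si](C)(C)OC[C:9]#[CH:3]>>C[Si](C)(C)OC[C:9]1=[CH:3][C:6](Cl)(Cl)[C:5]1=O`, the carbons that react in the first molecule are C5 and C6. C5 carries the oxygen and is doubly bonded to C6, and C6 carries two chlorine atoms. In the second molecule, C9 and C3 are joined by a triple bond. C3 bears a hydrogen atom at the end of the chain, and C9 bears a methylene group whose oxygen is linked to a trimethylsilyl group. As drawn, from left to right, this step is a [2+2] cycloaddition of a ketene with an alkyne to a cyclobutenone.

Two bonds form, C6-C3 and C5-C9, while C6-C5 drops to a single bond and C9-C3 drops to a double bond. The carbon with the two chlorine atoms thus ends up joined to the carbon with the hydrogen, and the carbon with the oxygen is joined to the carbon with the side chain. The product as drawn holds a four-membered ring that keeps one carbon-carbon double bond.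

The saddle point and the minima on both sides were optimised at B3LYP-D3(BJ)/def2-SVP. The other two levels, B3LYP-D3(BJ)/6-31G(d) and M06-2X/6-311+G(d,p), are single points on those geometries. How high is the barrier at each level? What reaction energy does each level give? And how far do the two single-point barriers lie from the barrier at the level of the optimisation?

The setting, unless another is named: electronic energy, B3LYP-D3(BJ)/def2-SVP, the gas phase, with a barrier measured from the separated molecules. The saddle point of this step carries a barrier that comes to 8.3 kcal/mol above the separated molecules, in electronic energy at B3LYP-D3(BJ)/def2-SVP in the gas phase. With the basis set changed, single points on those geometries yield a barrier that comes to 7.3 kcal/mol above the separated molecules, in electronic energy at B3LYP-D3(BJ)/6-31G(d)//B3LYP-D3(BJ)/def2-SVP in the gas phase. With functional and basis set both changed, single points on those geometries yield a barrier that comes to 14.6 kcal/mol above the separated molecules, in electronic energy at M06-2X/6-311+G(d,p)//B3LYP-D3(BJ)/def2-SVP in the gas phase.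

Now the far end of the path. Set against `O=C=C(Cl)Cl` and `C#CCO[Si](C)(C)C`, the product `C[Si](C)(C)OCC1=CC(Cl)(Cl)C1=O` comes out with a reaction energy of -61.2 kcal/mol between the separate, relaxed molecules of the two sides, in electronic energy at B3LYP-D3(BJ)/def2-SVP in the gas phase. Single points on the same geometries with the changed basis set yield a reaction energy of -63.6 kcal/mol between the separate, relaxed molecules of the two sides, in electronic energy at B3LYP-D3(BJ)/6-31G(d)//B3LYP-D3(BJ)/def2-SVP in the gas phase. Single points on the same geometries with both changed yield a reaction energy of -58.2 kcal/mol between the separate, relaxed molecules of the two sides, in electronic energy at M06-2X/6-311+G(d,p)//B3LYP-D3(BJ)/def2-SVP in the gas phase.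

That leaves the distance between the barriers for this one saddle point. With the basis set changed, from B3LYP-D3(BJ)/def2-SVP to B3LYP-D3(BJ)/6-31G(d)//B3LYP-D3(BJ)/def2-SVP the barrier, counted from the separated molecules, moves by 1.0 kcal/mol: the two values count as about the same; both barriers are in electronic energy in the gas phase. With functional and basis set both changed, from B3LYP-D3(BJ)/def2-SVP to M06-2X/6-311+G(d,p)//B3LYP-D3(BJ)/def2-SVP the barrier, counted from the separated molecules, rises by 6.3 kcal/mol; both barriers are in electronic energy in the gas phase.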